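The bonds to be made and broken are named by the atom labels of the reaction as drawn: `C[C:3]#[N+:7][O-:8].COC[C:5](C(=O)OC)=[CH2:2]>>COC[C@@:5]1(C(=O)OC)[O:8][N:7]=[C:3](C)[CH2:2]1`. The step drawn here, read from left to right, is a 1,3-dipolar cycloaddition of a nitrile oxide to an alkene. The left side holds two molecules. One is the nitrile oxide `C[C:3]#[N+:7][O-:8]`, a chain in which C3 carries a methyl group and is triple-bonded to N7; N7 bears a formal positive charge and is bonded to O8, which bears a formal negative charge. The other is the alkene `[CH2:2]=[C:5](COC)C(=O)OC`, whose double bond joins C2, a methylene end with two hydrogens, to C5. C5 carries a methyl ester group and a methoxymethyl group. The right side holds one molecule, `COC[C@:5]1(C(=O)OC)[CH2:2][C:3](C)=[N:7][O:8]1`. C3-C2 is a new bond in it, joining the nitrile oxide's carbon to the methylene end of the alkene. O8-C5 is the other new bond, joining the nitrile oxide's oxygen to the alkene carbon that bears the two groups. A ring of five atoms closes, made up of C5, O8, N7, C3 and C2. C2-C5 drops to a single bond. C3-N7, drawn triple on the left, is drawn double on the right, and the product is drawn with no formal charges. C5 is a stereocentre in the product, drawn as one configuration. The two reaction energies told here are taken between the separate, relaxed molecules of the two sides, as the product side's energy less the reactant side's; the geometries, the harmonic frequencies and the energies all come from one level, B3LYP-D3(BJ)/def2-SVP in the gas phase; throughout this class two molecules become one. This step's reaction energy is -41.8 kcal/mol in electronic energy and -38.1 kcal/mol with zero-point energy: a correction of +3.7 kcal/mol. The correction is a change in zero-point energy, the energy that every vibration keeps even at absolute zero: two molecules end as one, so free motion has turned into further vibrations, and the product side holds more zero-point energy. Class aside, over 22,029 computed steps in which two molecules become one, none larger than 28 non-hydrogen atoms, the corrections centre on a median of +4.5 kcal/mol, with four in five between +3.4 kcal/mol and +5.6 kcal/mol; a step of an unknown class can go by this: add 4.5 kcal/mol to its electronic reaction energy, give or take 1.1 kcal/mol. That count is mostly of cycloadditions, though, and a whole class of any kind can lie outside its margin. Counting this class alone, 1,539 steps give a median correction of +3.8 kcal/mol, four in five between +3.0 kcal/mol and +4.6 kcal/mol; this step lies inside that range. For a further step of the class: add 3.8 kcal/mol to its electronic reaction energy to obtain the one with zero-point energy; margin 0.8 kcal/mol, as far as that range reaches from the median; such a margin covers the correction alone and says nothing of how accurate either reaction energy is. On this step the coarser rule gives -37.3 kcal/mol against -38.1 kcal/mol computed: 0.8 kcal/mol apart, inside the coarser rule's margin of 1.1 kcal/mol. By the class's rule the estimate is -41.8 kcal/mol plus 3.8 kcal/mol, or -38.0 kcal/mol: a gap of 0.1 kcal/mol to the computed -38.1 kcal/mol, inside that rule's margin of 0.8 kcal/mol; the nearer estimate is the class's.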